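We start with what is on the board: `COC[C:2](=[CH2:8])[CH2:3][S:5][C:1]#[N:9]>>COC[C:2]([CH2:8][N:9]=[C:1]=[S:5])=[CH2:3]`. A methoxymethyl group sits on C2, the central carbon of the allyl unit. C2 has two further neighbours: C3, a methylene bonded to S5, and C8, the methylene end of the double bond. S5 carries the cyano group, with C1 triple-bonded to N9.

As drawn, from left to right, this step is a [3,3]-sigmatropic rearrangement of an allylic cyanate or thiocyanate to an isocyanate or isothiocyanate.

We read the changes off the drawing. N9-C8 forms and S5-C3 breaks, while the reacting atoms form a ring of six atoms at the transition state. C1-S5 rises to a double bond, C3-C2 rises to a double bond, C1-N9 drops to a double bond, and C2-C8 drops to a single bond.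

What would we expect from the structures alone? One would expect concerted bond reorganization through a cyclic transition state with no charge separation of note. The forecaster judged the methoxymethyl group a spectator, so it expected at most a small perturbation of the barrier. The forecaster expected a barrier in the range of sulfur-to-nitrogen allylic migrations. The forecaster reasoned that the isothiocyanate should be the more stable isomer because the new nitrogen-carbon bond should be stronger than the sulfur-carbon bond lost. It also expected the cumulated heteroallene to be a better arrangement, and it judged the step clearly downhill.

Now we need an energy. Unless something else is named, barriers are counted from the reactant at its lowest located minimum and given in electronic energy, in the gas phase, at ωB97M-V/def2-TZVP//B3LYP-D3(BJ)/def2-SVP. The calculation finds a 28.2 kcal/mol barrier at ωB97M-V/def2-TZVP//B3LYP-D3(BJ)/def2-SVP in the gas phase, in electronic energy, above the reactant at its lowest located minimum. As for the climb, the blind forecast of 26.0 kcal/mol for the barrier in electronic energy above the reactant at its lowest located minimum at ωB97M-V/def2-TZVP//B3LYP-D3(BJ)/def2-SVP in the gas phase lies 2.2 kcal/mol under the calculated value.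

We go through the kinds of energy in turn. Zero-point energy is the vibrational energy that a molecule keeps even in its lowest vibrational state. With that term included, we reach a 27.6 kcal/mol barrier at ωB97M-V/def2-TZVP//B3LYP-D3(BJ)/def2-SVP in the gas phase, in electronic energy with zero-point energy, above the reactant at its lowest located minimum. Next comes a 27.1 kcal/mol barrier at ωB97M-V/def2-TZVP//B3LYP-D3(BJ)/def2-SVP in the gas phase, in enthalpy, above the reactant at its lowest located minimum. For the free energy we have a 28.8 kcal/mol barrier at ωB97M-V/def2-TZVP//B3LYP-D3(BJ)/def2-SVP in the gas phase, in free energy (harmonic, 1 atm), above the reactant at its lowest located minimum. A new treatment of the low modes gives a 28.3 kcal/mol barrier at ωB97M-V/def2-TZVP//B3LYP-D3(BJ)/def2-SVP in the gas phase, in free energy (low modes after Grimme, 1 atm), above the reactant at its lowest located minimum. A change of standard state gives a 28.8 kcal/mol barrier at ωB97M-V/def2-TZVP//B3LYP-D3(BJ)/def2-SVP in the gas phase, in free energy (harmonic, 1 M), above the reactant at its lowest located minimum. With both changes we have a 28.3 kcal/mol barrier at ωB97M-V/def2-TZVP//B3LYP-D3(BJ)/def2-SVP in the gas phase, in free energy (low modes after Grimme, 1 M), above the reactant at its lowest located minimum.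

What about the zero of the count? The reactant end of the path is a starting point of its own. Counted from there, we read a 28.2 kcal/mol barrier at ωB97M-V/def2-TZVP//B3LYP-D3(BJ)/def2-SVP in the gas phase, in electronic energy, above the minimum at the reactant end of the path.

Where does the step lead? The blind forecast of -12.0 kcal/mol for the reaction energy in electronic energy between the reactant and the product, each at its lowest located minimum at ωB97M-V/def2-TZVP//B3LYP-D3(BJ)/def2-SVP in the gas phase lies 7.8 kcal/mol under the calculated value. We find a reaction energy of -4.2 kcal/mol at ωB97M-V/def2-TZVP//B3LYP-D3(BJ)/def2-SVP in the gas phase, in electronic energy, between the reactant and the product, each at its lowest located minimum. The path gives a reaction energy of -1.7 kcal/mol at ωB97M-V/def2-TZVP//B3LYP-D3(BJ)/def2-SVP in the gas phase, in electronic energy, between the minima at the two ends of the path. There is also a reaction energy of -9.6 kcal/mol at B3LYP-D3(BJ)/def2-SVP in the gas phase, in electronic energy, between the minima at the two ends of the path.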